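The forecaster was shown the structures, the bonds that change, the level, the medium and the question, and it saw no energy, no length and no charge from the calculation. The step is this one: `CC(C)C/[N:9]=[CH:2]/[CH:5]=[C:7](/C)[CH3:6]>>CC(C)C[NH:9]/[CH:2]=[CH:5]\[C:7](C)=[CH2:6]`. The step drawn here, read from left to right, is a [1,5] sigmatropic shift of hydrogen from a methyl group, cis to the imine carbon and facing the lone pair of nitrogen, to the nitrogen of a 1-azadiene, giving a dienamine.

Reading the drawing like any synthetic chemist, start at the left. H6 is bonded to the methyl carbon C6, and C6 is joined to C7. C7 carries a second methyl group and is double-bonded to C5. C5 is joined to C2, and C2 is double-bonded to N9, which bears an isobutyl group. Going to the product, H6-C6 breaks and H6-N9 forms. C6-C7 and C5-C2 each rise to a double bond, and C7-C5 and C2-N9 each drop to a single bond.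

From these structures the forecaster pictured H6 passing across the chain from carbon to nitrogen. The forecaster reasoned that the all-carbon shift would be the harder case because a carbon-hydrogen bond would break with no charge to stabilise it. It reasoned that nitrogen should help somewhat because a more electronegative atom would form the stronger bond to hydrogen. The lone pair on nitrogen should also make the transfer partly proton-like. The forecaster expected a barrier somewhat below that of the all-carbon case. The forecaster expected a product slightly uphill of the reactant, and it reasoned that such a step should have a central transition state. The hydrogen should stand roughly midway between carbon and nitrogen. The forecaster expected the nitrogen-hydrogen distance to be a little shorter than the carbon-hydrogen distance because the nitrogen-hydrogen bond at rest should be the shorter one.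

Now the height of the climb. Here the level is ωB97M-V/def2-TZVP//B3LYP-D3(BJ)/def2-SVP in the gas phase, energies are told in enthalpy and a barrier is measured from the reactant at its lowest located minimum, save where something else is named. In the calculation the hydrogen has to clear a barrier of 25.5 kcal/mol at ωB97M-V/def2-TZVP//B3LYP-D3(BJ)/def2-SVP in the gas phase, in enthalpy, above the reactant at its lowest located minimum. The blind forecast of 32.0 kcal/mol for the barrier in enthalpy above the reactant at its lowest located minimum at ωB97M-V/def2-TZVP//B3LYP-D3(BJ)/def2-SVP in the gas phase turned out 6.5 kcal/mol too high.

The top of that climb is a saddle point with a single imaginary frequency of 1770i cm-1. The path runs in one stage.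

Next come the two bonds to H6. The breaking bond starts from H6-C6 measuring 1.10 Å at the reactant end of the path. The forming bond finishes with H6-N9 measuring 1.01 Å at the product end of the path. The optimised saddle point has H6-N9 measuring 1.31 Å at the transition state. The forecast of 1.32 Å for H6-N9 turned out 0.01 Å too long, which counts as a hit. On the carbon side the structure has H6-C6 measuring 1.41 Å. The forecast of 1.42 Å for H6-C6 turned out 0.01 Å too long, which counts as a hit.

Lengths tell a chemist only part of what the atoms are doing, so charges and bond orders come next. Charges are IAO charges and bond orders are Wiberg bond orders in the IAO basis, at B3LYP-D3(BJ)/def2-SVP. The moving hydrogen starts with 0.16 e on H6 at the reactant end of the path and then carries 0.21 e on H6 at the transition state. The carbon it leaves starts with -0.40 e on C6 at the reactant end of the path and then carries -0.47 e on C6 at the transition state. The nitrogen has -0.29 e on N9 at the reactant end of the path and then -0.28 e on N9 at the transition state.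

At the saddle point the bonds to the hydrogen show an H6-N9 bond order of 0.45 and an H6-C6 bond order of 0.44. Down the chain the calculation has a C6-C7 bond order of 1.32 and a C5-C2 bond order of 1.34. The remaining pair shows a C7-C5 bond order of 1.45 and a C2-N9 bond order of 1.53.

How far has each bond come? H6-N9 stands at 50% of its change in bond order, and H6-C6 stands at 54% of its change in bond order. On average the two forming and breaking bonds stand at 52% of their change in bond order. The step has a synchronicity of 0.96 at the transition state. In the motion across the saddle, H6-N9 makes up 52% of the stretching of the two forming and breaking bonds in the imaginary mode, and H6-C6 makes up 48% of the stretching of the two forming and breaking bonds in the imaginary mode. H6-C6 and H6-N9 are about equally far along at the transition state. The blind forecast that the transition state would be central holds: the saddle point is central.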